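`CC(=O)c1ccc([Se@:1]([CH2:3][CH3:2])=[O:5])cc1>>[CH2:2]=[CH2:3].CC(=O)c1ccc([Se:1][OH:5])cc1`

`COc1ccc([Se@@:1]([CH2:3][CH3:2])=[O:5])cc1>>[CH2:2]=[CH2:3].COc1ccc([Se:1][OH:5])cc1`

The pair shown is made of two reactions of a single class: each time, from left to right as drawn, a selenoxide syn elimination.

The same five atoms do the work in both reactions: Se1, O5, C3, C2 and H2. On the left-hand side stands one molecule, an ethyl aryl selenoxide: Se1 carries O5, a benzene ring and the ethyl chain through C3, and C2 at the end of that chain holds the former H2. On the right-hand side stand two molecules: ethene, made of C2 and C3, and a selenenic acid, in which Se1 carries the ring and O5, and O5 carries the former H2. Set the two sides against each other and H2-O5 is the new bond. C2-C3 rises to a double bond. H2-C2 breaks, and C3-Se1 breaks. The selenium-oxygen link is drawn double on the left and single on the right. One group is changed: the acetyl member has an acetyl group on the ring, the methoxy member a methoxy group. On both sides of the arrow, that group stands on the ring carbon opposite the one bonded to Se1. It is on no atom whose bonds change and next to none; it sits further off, in the selenium-bearing molecule, and the ethene carries none of it.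

Lower means more negative or less positive, and a lower member is named only where the two differ by more than 1.0 kcal/mol; both reaction energies are defined alike: the difference between the separate, relaxed molecules of the two sides, with the left-hand side subtracted; the four numbers rest on the structures optimised in the gas phase; the four reaction energies are electronic energies, computed at B3LYP-D3(BJ)/def2-SVP. The acetyl member has a reaction energy of 5.0 kcal/mol in the gas phase, the methoxy member one of 7.0 kcal/mol: a difference of 2.0 kcal/mol, and the acetyl member lies lower. In a conductor-like polarizable continuum model of toluene, 5.4 kcal/mol is computed as the reaction energy of the acetyl member, 7.6 kcal/mol as that of the methoxy member, so that the acetyl member lies 2.2 kcal/mol lower. The methoxy member's reaction energy less the acetyl member's equals the energy of an exchange on paper, in which the methoxy member's reaction runs forwards and the acetyl member's backwards. Putting the conductor-like model of toluene in place of the gas phase shifts the acetyl member's reaction energy by +0.4 kcal/mol and the methoxy member's by +0.6 kcal/mol; the difference between the two changes by 0.2 kcal/mol, from +2.0 kcal/mol to +2.2 kcal/mol. For 67 counted pairs from 71 reactions of the class, the median shift of a reaction energy is 0.4 kcal/mol in size, the median change of a difference 0.5 kcal/mol; eight in ten differences change by 0.9 kcal/mol or less; of 49 pairs with a lower member in the gas phase, that member is still the lower in the conductor-like model of toluene in 44, the other one in none, and the call is too close in 5; this pair was itself counted for the class. On a further pair from this class, estimate the difference in the conductor-like model of toluene by the one in the gas phase; eight times out of ten the two lie within 0.9 kcal/mol; of the 49 ranked pairs the ranking survives in 44; for a single reaction energy the median shift, 0.4 kcal/mol, is not above the 0.5 kcal/mol by which a difference changes; whether the continuum model is right in itself, these counts do not say. The rule, applied to this pair, misses by 0.2 kcal/mol, within the 0.9 kcal/mol allowed; and the acetyl member keeps the lower reaction energy from the gas phase to the conductor-like model of toluene.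

How often such an estimate holds was counted on some computed cases of the class; for further cases it may hold less often.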